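`CO[C:4](=O)[C@:9]1(C)[CH:7]=[CH:2][C:6](c2ccoc2)=[CH:5]1`

The molecule is built on a five-membered carbon ring. Its one saturated ring carbon, C9, carries a methyl group and the ester group, whose carbonyl carbon is C4. The neighbours of C9 are C7 and C5, each bearing one hydrogen. C7-C2 and C6-C5 are the ring double bonds, and C6 carries the furyl group.

Drawn as a reaction, the step is `CO[C:4](=O)[C@:9]1(C)[CH:7]=[CH:2][C:6](c2ccoc2)=[CH:5]1>>CO[C:4](=O)[C@H:7]1[C:9](C)=[CH:5][C:6](c2ccoc2)=[CH:2]1`. C4-C7 forms and C4-C9 breaks. C9-C5 rises to a double bond and C2-C6 rises to a double bond. C7-C2 drops to a single bond and C6-C5 drops to a single bond.

The step drawn here, read from left to right, is a [1,5]-sigmatropic shift of an acyl group around a cyclopentadiene ring.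

How high should the climb be? The forecaster reasoned that a carbonyl carbon would migrate much more readily than an alkyl carbon. Its carbon-oxygen double bond should accept the developing electron density. The oxygen lone pairs should feed back into the bonds that break and form. The methyl on C9 should ease the departure of the ester group. The furyl group should stabilise the delocalised transition state a little. The forecaster expected a barrier under those of alkyl or hydrogen migration.

And the balance between the two ends? The forecaster argued that the methyl on a ring double bond would give a more substituted alkene. The furyl group should stay conjugated on both sides. The step should therefore run downhill.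

What does the climb cost? What follows is electronic energy at ωB97M-V/def2-TZVP on geometries from B3LYP-D3(BJ)/def2-SVP in the gas phase wherever nothing else is named, with each barrier counted from the reactant at its lowest located minimum. The calculation finds a barrier of 31.9 kcal/mol in electronic energy above the reactant at its lowest located minimum at ωB97M-V/def2-TZVP//B3LYP-D3(BJ)/def2-SVP in the gas phase. The blind forecast of 27.0 kcal/mol for the barrier in electronic energy above the reactant at its lowest located minimum at ωB97M-V/def2-TZVP//B3LYP-D3(BJ)/def2-SVP in the gas phase was 4.9 kcal/mol too low.

What becomes of that figure among the kinds of energy? With zero-point energy, the climb comes out as a barrier of 30.4 kcal/mol in electronic energy with zero-point energy above the reactant at its lowest located minimum at ωB97M-V/def2-TZVP//B3LYP-D3(BJ)/def2-SVP in the gas phase. Enthalpy brings a barrier of 30.3 kcal/mol in enthalpy above the reactant at its lowest located minimum at ωB97M-V/def2-TZVP//B3LYP-D3(BJ)/def2-SVP in the gas phase. The free energy of activation is the free-energy difference between the saddle point and the reactant, the quantity that enters a rate expression. The harmonic treatment gives a barrier of 30.8 kcal/mol in free energy (harmonic, 1 atm) above the reactant at its lowest located minimum at ωB97M-V/def2-TZVP//B3LYP-D3(BJ)/def2-SVP in the gas phase. The treatment of low modes, with the change of standard state, brings a barrier of 30.5 kcal/mol in free energy (low modes after Grimme, 1 M) above the reactant at its lowest located minimum at ωB97M-V/def2-TZVP//B3LYP-D3(BJ)/def2-SVP in the gas phase.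

How much depends on the method? Keeping the structures of the saddle point and of the minima on both sides as B3LYP-D3(BJ)/def2-SVP gave them, the barrier in electronic energy above the reactant at its lowest located minimum in the gas phase is 29.1 kcal/mol at B3LYP-D3(BJ)/def2-SVP, 28.9 kcal/mol at B3LYP/6-31G(d), 30.1 kcal/mol at B3LYP-D3(BJ)/def2-TZVP, 31.4 kcal/mol at ωB97X-D/def2-TZVP and 31.9 kcal/mol at ωB97M-V/def2-TZVP.

What does a surrounding continuum do? For the polar medium, going from the gas phase to the SMD (solvation model based on density) continuum model of acetonitrile at B3LYP-D3(BJ)/def2-SVP, in electronic energy, moves the barrier, counted from the reactant at its lowest located minimum, by 0.8 kcal/mol, which counts as about the same. For the other medium, going from the gas phase to the SMD (solvation model based on density) continuum model of toluene at B3LYP-D3(BJ)/def2-SVP, in electronic energy, moves the barrier, counted from the reactant at its lowest located minimum, by 0.3 kcal/mol, which counts as about the same.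

Where does the step lead? The path closes with a reaction energy of -1.4 kcal/mol in electronic energy between the minima at the two ends of the path at ωB97M-V/def2-TZVP//B3LYP-D3(BJ)/def2-SVP in the gas phase. The step also carries a reaction energy of -3.3 kcal/mol in electronic energy between the separate, relaxed molecules of the two sides at ωB97M-V/def2-TZVP//B3LYP-D3(BJ)/def2-SVP in the gas phase. The blind forecast of -4.0 kcal/mol for the reaction energy in electronic energy between the separate, relaxed molecules of the two sides at ωB97M-V/def2-TZVP//B3LYP-D3(BJ)/def2-SVP in the gas phase was 0.7 kcal/mol too low, which counts as a hit.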